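Let me read the drawing: `COC[N:8]=[N+:1]=[N-:9].C[C:5](C)=[CH:4][N+](=O)[O-]>>COC[N:8]1[N:1]=[N:9][C@H:4]([N+](=O)[O-])[C:5]1(C)C`. I take the left partner first. It has a chain of three nitrogens. N8 sits at one end of that chain and carries the methoxymethyl group. N1 is the middle nitrogen and bears the formal plus charge. N9 sits at the other end, bears the formal minus charge and carries no substituent. Now the right partner. C4 and C5 share the double bond. C5 carries two methyl groups and no hydrogen. C4 carries one hydrogen and the nitro group. Now the right side of the arrow. The product holds a five-membered ring made of three nitrogens and two carbons. N8 is now bonded to C5, so the nitrogen with the methoxymethyl group sits next to the carbon with the two methyl groups. N9 is now bonded to C4, so the terminal nitrogen sits next to the carbon with the nitro group. I write down what must change. N8-C5 forms. N9-C4 forms. C5-C4 drops to a single bond, and so does N8-N1. Every substituent stays on the atom where it started.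

As drawn, from left to right, this step is a 1,3-dipolar cycloaddition of an azide to an alkene.

The drawing ends there. It gives me atoms and bonds, and it gives me no energies and no positions along the path. I follow the path from the reactant end to the product end, and I hold to that direction. I need my terms before any number. What follows is electronic energy at B3LYP-D3(BJ)/def2-SVP in the gas phase, with each barrier counted from the complex of the two partners, wherever nothing else is named. By bond order is meant the Wiberg bond order in the IAO basis.

Where does the transition state lie? 46% of the stretch of the path in which the bonds change lies before the transition state. How long are N8-C5 and N9-C4 at that place? 46% of the way along the stretch of the path in which the bonds change, the electronic energy at B3LYP-D3(BJ)/def2-SVP in the gas phase lies 19.9 kcal/mol above the complex of the two partners; N8-C5 measures 2.07 Å (bond order 0.37), N9-C4 measures 2.16 Å (0.34). How high is the barrier? The calculation gives a 19.9 kcal/mol barrier in electronic energy above the complex of the two partners at B3LYP-D3(BJ)/def2-SVP in the gas phase. Beside that number I set a 24.0 kcal/mol barrier in electronic energy above the complex of the two partners at ωB97M-V/def2-TZVP//B3LYP-D3(BJ)/def2-SVP in the gas phase. How far have the forming bonds come at the transition state? The two forming bonds have made 37% of their change in bond order at the transition state, on average: by that measure (under 40% early, over 60% late) it is early; where it lies on the way, in per cent of the stretch, is another measure. The path runs in one stage.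

How do N8-C5 and N9-C4 stand on the far side of the transition state? 73% of the way along the stretch of the path in which the bonds change, the electronic energy at B3LYP-D3(BJ)/def2-SVP in the gas phase lies 10.4 kcal/mol above the complex of the two partners; N8-C5 measures 1.80 Å (bond order 0.70), N9-C4 measures 1.85 Å (0.70).

The point at 73% of that stretch is not the path's end: its energy stands 27.0 kcal/mol above the minimum at the product end of the path. The step as a whole comes out with a reaction energy of -16.6 kcal/mol in electronic energy between the minima at the two ends of the path at B3LYP-D3(BJ)/def2-SVP in the gas phase.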